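`[CH:4]#[N+:6][CH2-:5].FC(F)(F)OC[C:9]#[CH:3]>>FC(F)(F)OC[C:9]1=[CH:3][CH:4]=[N:6][CH2:5]1`

`c1ccc([C:4]#[N+:6][CH2-:5])cc1.FC(F)(F)OC[C:9]#[CH:3]>>FC(F)(F)OC[C:9]1=[CH:3][C:4](c2ccccc2)=[N:6][CH2:5]1`

The two reactions drawn here belong to one class: read from left to right, each is a 1,3-dipolar cycloaddition of a nitrile ylide to an alkyne.

One group is swapped between the two structures: the hydrogen on C4 of the ylide in the hydrogen member is a phenyl ring in the phenyl member. Everything else in the drawings is the same. The ylide is a chain of three atoms, C4, N6 and C5. C4 is joined by a triple bond to N6, which carries the positive charge, and N6 is joined to C5, a methylene carbon with the negative charge. The partner in both members is a terminal alkyne. Its end carbon, C3, bears one hydrogen, and its inner carbon, C9, bears a methylene group whose oxygen carries a trifluoromethyl group. In both members two bonds form, C4-C3 and C5-C9, and none of the drawn bonds breaks. C3-C9, a triple bond in the alkyne, is drawn as a double bond in the product. The carbon-nitrogen triple bond of the ylide is also drawn as a double bond there. The changed group sits directly on C4, an atom that gains a bond, the new one to C3. The products are five-membered rings made of C9, C3, C4, N6 and C5, with C5 as the ring methylene.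

The barriers are given at B3LYP-D3(BJ)/def2-SVP, in the gas phase, all of them; no lower barrier is named where the two lie within 1.0 kcal/mol; both kinds of energy rest on the geometries computed at B3LYP-D3(BJ)/def2-SVP, and the harmonic frequencies are computed there too; the two barriers have the same kind of zero: the separated molecules; to get the zero-point-corrected energy, the harmonic vibrations' zero-point energy is added to the electronic energy.

In electronic energy the calculation gives 3.9 kcal/mol for the hydrogen member and 2.2 kcal/mol for the phenyl member; between the two lies a gap of 1.7 kcal/mol, the phenyl member being the lower.

For the hydrogen member the barrier in the zero-point-corrected energy is 4.9 kcal/mol, for the phenyl member it is 2.7 kcal/mol; the phenyl member's is the lower by 2.2 kcal/mol.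

From electronic energy to the zero-point-corrected energy the hydrogen member's barrier moves by +1.0 kcal/mol and the phenyl member's by +0.5 kcal/mol; the phenyl member's barrier less the hydrogen member's makes a gap of -1.7 kcal/mol before the change and of -2.2 kcal/mol after, a move of 0.5 kcal/mol.

Over 136 counted pairs, made of 153 reactions of this class, barriers move by 0.9 kcal/mol in the median, gaps by 0.2 kcal/mol, each taken without its sign; in eight of ten pairs the gap moves by 0.4 kcal/mol at most; among the 99 pairs with a called gap in electronic energy the order is the same in the zero-point-corrected energy for 94, the other way round for none and too close to call for 5; the count takes in this pair too.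

For a further pair of this class, the gap in electronic energy stands for the gap in the zero-point-corrected energy, give or take 0.4 kcal/mol in eight cases of ten; a single barrier is another matter: its median move, 0.9 kcal/mol, is at least twice the gap's, 0.2 kcal/mol; the 0.4 kcal/mol comes from the spread of the gaps' moves and says nothing of the error of the harmonic treatment.

This pair's gap moves by 0.5 kcal/mol, beyond the allowance of 0.4 kcal/mol; and the order stands: the lower barrier is the phenyl member's in electronic energy and in the zero-point-corrected energy.

How often such an estimate holds was counted on some computed cases of the class; for further cases it may hold less often.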